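Bonds to make and break in `[N-:1]=[N+:4]=[O:7].C[C:6](C1CCCC1)=[CH2:3]>>C[C@:6]1(C2CCCC2)[O:7][N:4]=[N:1][CH2:3]1`: O7-C6 forms, joining the oxygen end of nitrous oxide to the substituted alkene carbon, and N1-C3 forms, joining the terminal nitrogen to the methylene end of the alkene. Neither molecule loses a bond outright. O7-N4 drops to a single bond, and C6-C3 drops to a single bond. Nitrous oxide is a chain of three atoms: N1 at one end carries the formal negative charge, N4 in the centre carries the formal positive charge, and O7 stands at the other end. As drawn, N4 has a double bond to each neighbour. The alkene has a terminal methylene carbon, C3, with two hydrogens. C6 carries a methyl group and a cyclopentyl group and has no hydrogen of its own. The product is new in its ring of five atoms, closed through O7, N4, N1, C3 and C6, and the formal charges are gone. C6 now bears O7 and is a stereocentre, drawn in one configuration, and C3 now bears N1.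

32 reactions that we have computed ourselves make up a card (the numbers of one class's reactions, counted together) of this reaction's class: each is, as drawn, a 1,3-dipolar cycloaddition of nitrous oxide to an alkene; without exception they pair nitrous oxide with N-allylmaleimide, or a monosubstituted or 1,1-disubstituted alkene; the card takes, of each reaction, the path that bonds the substituted carbon of the alkene to the oxygen end of the dipole. A barrier counts from the separated molecules; all energies are electronic, at ωB97M-V/def2-TZVP//B3LYP-D3(BJ)/def2-SVP in the gas phase. The card's barriers have a median of 27.8 kcal/mol; eight of ten lie between 27.0 kcal/mol and 28.4 kcal/mol. The card checks itself: one member is left out and estimated by the median of the rest, and so each in turn; the mean miss is 0.6 kcal/mol, and for 97% of the members the estimate comes within two kcal/mol. This reaction's own estimate, made without it, is 27.8 kcal/mol. The calculation on this reaction itself puts the barrier at 27.1 kcal/mol. The range of eight in ten of the card's barriers has this one at its lower edge, within 0.1 kcal/mol of that end. The estimate is 0.7 kcal/mol too high; this miss is about as large as the card's mean error, 0.6 kcal/mol. At the saddle point, O7-C6: between 2.11 Å and 2.23 Å in eight of ten of the card's reactions, 2.12 Å by the card's estimate, 2.16 Å in the calculation; N1-C3: between 1.91 Å and 2.01 Å in eight of ten of the card's reactions, 1.97 Å by the card's estimate, 2.01 Å in the calculation.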